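`C[C:9]1=[C:8](c2ccoc2)[C@H:7]2CC[C@@H:4]1[C:2]2=[O:1]`

Which bonds have to be made and broken among C2, C4, C7, C8 and C9? Read them off the reaction as drawn: `C[C:9]1=[C:8](c2ccoc2)[C@H:7]2CC[C@@H:4]1[C:2]2=[O:1]>>C[C:9]1=[CH:4]CC[CH:7]=[C:8]1c1ccoc1.[C-:2]#[O+:1]`. As drawn, from left to right, this step is a cheletropic loss of carbon monoxide from a cyclic ketone to a diene.

What do you have on the left? A bridged ketone: a six-membered carbon ring with a one-carbon bridge across it, and that bridge is the carbonyl group. C2 carries the carbonyl oxygen O1 and is bonded to C7 and C4, the two bridgehead carbons, each of which bears one hydrogen. C8 and C9 share the double bond of the ring; C8 carries a furan ring and C9 a methyl group. Two methylene groups link C7 and C4 on the other side.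

What stands on the right? Two molecules: carbon monoxide, and a six-membered carbon ring with two double bonds.

Which bonds are gone? C7-C2 breaks, and C4-C2 breaks. And what is new? No two atoms that were apart on the left are bonded on the right. C7-C8 rises to a double bond, C9-C4 rises to a double bond, and C8-C9 drops to a single bond. C2-O1, drawn double on the left, is drawn triple in carbon monoxide, with a formal minus charge on C2 and a formal plus charge on O1.

The energies are electronic, in the gas phase; by reaction energy is meant the difference between the separate, relaxed molecules of the two sides; the geometries come from B3LYP-D3(BJ)/def2-SVP and stay the same at both levels. For this step the calculation gives a reaction energy of 10.4 kcal/mol at B3LYP/def2-SVP and of 14.5 kcal/mol at B3LYP-D3(BJ)/def2-SVP: a shift of +4.1 kcal/mol. Among the 454 steps counted for this class, the median shift is +3.7 kcal/mol, with eight of ten between +2.7 kcal/mol and +4.2 kcal/mol; this step is among those counted and lies inside that span. For a further step in this class, add 3.7 kcal/mol to the value at B3LYP/def2-SVP, and the result estimates that step's reaction energy at B3LYP-D3(BJ)/def2-SVP, with a margin of 1.0 kcal/mol (how far that span reaches from its median); the margin is on the shift between the two levels alone, not on how accurate either level is. This step by the rule: 10.4 kcal/mol plus 3.7 kcal/mol comes to 14.1 kcal/mol; the calculation at B3LYP-D3(BJ)/def2-SVP has 14.5 kcal/mol; the two values lie 0.4 kcal/mol apart, inside the margin.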